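Which bonds are made and broken in `COC(=O)[CH2:4][C:8](C)(C)[N+:3](C)(C)[O-:5]>>COC(=O)[CH:4]=[C:8](C)C.C[N:3](C)[OH:5]`, and what margin belongs on a further step of its class?

The step drawn here, read from left to right, is a Cope elimination.

H4-O5 has to be made, and H4-C4 and C8-N3 have to be broken. C4-C8 rises to a double bond. The reactant, `COC(=O)[CH2:4][C:8](C)(C)[N+:3](C)(C)[O-:5]`, is one molecule with a methyl ester at one end of its chain. The ester carbonyl carbon is bonded to C4, a methylene carbon that carries H4 and one other hydrogen. C8, the next carbon along the chain, bears two methyl groups and N3. N3 carries two methyl groups of its own and O5, with a formal positive charge on N3 and a formal negative charge on O5. H4 passes from C4 to O5, and N3 leaves C8 with O5 attached. The product side holds two separate molecules. In the unsaturated methyl ester `COC(=O)[CH:4]=[C:8](C)C`, C4, with one hydrogen and the ester group, is double-bonded to C8, which bears two methyl groups. The second product, `C[N:3](C)[OH:5]`, is a neutral hydroxylamine: N3 bears two methyl groups and O5, and O5 bears the former H4. Neither product carries a formal charge.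

Reaction energies are differences between the separate, relaxed molecules of the two sides; one set of geometries, optimised at B3LYP-D3(BJ)/def2-SVP, serves both levels; electronic energies in the gas phase are used throughout. From B3LYP/def2-SVP to B3LYP-D3(BJ)/def2-SVP this step's reaction energy goes from -10.0 kcal/mol to 1.6 kcal/mol; that is a shift of +11.6 kcal/mol; the two levels give the reaction energy opposite signs. Within the class, over 81 counted steps, the same change of level shifts the reaction energy by +8.3 kcal/mol in the median, by +6.8 kcal/mol to +10.5 kcal/mol in eight of ten; this step is not among those counted; it lies over that span. For a further step in this class, add 8.3 kcal/mol to the value at B3LYP/def2-SVP, and the result estimates that step's reaction energy at B3LYP-D3(BJ)/def2-SVP, with a margin of 2.2 kcal/mol, as far as that span reaches from the median; such a margin covers the move from one level to the other and says nothing of the error left at the second. Worked on this step, -10.0 kcal/mol plus 8.3 kcal/mol makes -1.7 kcal/mol, where B3LYP-D3(BJ)/def2-SVP gives 1.6 kcal/mol; the difference, 3.3 kcal/mol, is outside the margin; taken over unchanged, the value at B3LYP/def2-SVP would lie 11.6 kcal/mol from the one at B3LYP-D3(BJ)/def2-SVP.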